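Before any energy, what does the drawing itself say? The step as drawn: `Clc1cccc([N:9]=[N+:3]=[N-:5])c1.C[Se][CH:7]=[CH2:6]>>C[Se][C@H:7]1[N:9](c2cccc(Cl)c2)[N:3]=[N:5][CH2:6]1`. N9 is the azide nitrogen that carries the benzene ring with its chlorine, N3 is the middle nitrogen, and N5 is the terminal nitrogen, which bears no substituent. On the other partner, C7 carries the methylseleno group through its selenium atom, and C6 is a bare methylene end. The step drawn here, read from left to right, is a 1,3-dipolar cycloaddition of an azide to an alkene. Two bonds form, N9-C7 and N5-C6, and they close a five-membered ring made of N9, N3, N5, C6 and C7. In that ring C7-C6 drops to a single bond, and N9-N3 drops to a single bond. The nitrogen with the benzene ring ends up bonded to the carbon with the selenium.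

What has to be known next? A barrier belongs to a level, and a careful reader asks which one before accepting it. The saddle point and the minima on both sides were optimised at B3LYP-D3(BJ)/def2-SVP in the gas phase, and every other level here is a single point on those geometries. At the saddle point the reacting atoms form a ring of five atoms. Unless something else is named, an energy here is an electronic energy at B3LYP-D3(BJ)/def2-SVP in the gas phase and a barrier is counted from the separated molecules. How far does the barrier differ at each other level? How high does it stand at each? And what becomes of the reaction energy?

Take the differences one at a time. What happens at B3LYP-D3(BJ)/6-31G(d), where the basis set alone is exchanged? With B3LYP-D3(BJ)/def2-SVP as the reference, B3LYP-D3(BJ)/6-31G(d)//B3LYP-D3(BJ)/def2-SVP gives a barrier, counted from the separated molecules, that is 2.1 kcal/mol lower, in electronic energy in the gas phase. What does the dispersion term contribute, with the basis set left as it is? At B3LYP-D3(BJ)/def2-SVP, in electronic energy, the D3(BJ) dispersion term lowers the barrier, counted from the separated molecules, by 9.0 kcal/mol. And at ωB97X-D/def2-TZVP, whose name and basis set both differ from the reference? With B3LYP-D3(BJ)/def2-SVP as the reference, ωB97X-D/def2-TZVP//B3LYP-D3(BJ)/def2-SVP gives a barrier, counted from the separated molecules, that is 9.0 kcal/mol higher, in electronic energy in the gas phase.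

Each of those figures is a difference and leaves the height itself open, so the heights must be asked for separately. The reference figure is a barrier of 12.5 kcal/mol above the separated molecules, in electronic energy at B3LYP-D3(BJ)/def2-SVP in the gas phase. The single point with the exchanged basis set carries a barrier of 10.4 kcal/mol above the separated molecules, in electronic energy at B3LYP-D3(BJ)/6-31G(d)//B3LYP-D3(BJ)/def2-SVP in the gas phase. With the dispersion term taken out, the calculation arrives at a barrier of 21.5 kcal/mol above the separated molecules, in electronic energy at B3LYP/def2-SVP//B3LYP-D3(BJ)/def2-SVP in the gas phase. The remaining single point comes to a barrier of 21.5 kcal/mol above the separated molecules, in electronic energy at ωB97X-D/def2-TZVP//B3LYP-D3(BJ)/def2-SVP in the gas phase.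

That leaves the far end of the step, the ring as drawn, and the same question has to be put to it. How much energy separates the two sides? The reference figure here is a reaction energy of -30.1 kcal/mol between the separate, relaxed molecules of the two sides, in electronic energy at B3LYP-D3(BJ)/def2-SVP in the gas phase. The exchanged basis set carries a reaction energy of -32.7 kcal/mol between the separate, relaxed molecules of the two sides, in electronic energy at B3LYP-D3(BJ)/6-31G(d)//B3LYP-D3(BJ)/def2-SVP in the gas phase. With the dispersion term taken out, the calculation arrives at a reaction energy of -20.8 kcal/mol between the separate, relaxed molecules of the two sides, in electronic energy at B3LYP/def2-SVP//B3LYP-D3(BJ)/def2-SVP in the gas phase. The remaining single point comes to a reaction energy of -28.9 kcal/mol between the separate, relaxed molecules of the two sides, in electronic energy at ωB97X-D/def2-TZVP//B3LYP-D3(BJ)/def2-SVP in the gas phase.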